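In `N[CH2:3][CH:1]=[C:8]=O>>N/[CH:3]=[CH:1]/[CH:8]=O` the amino group sits on C3, one of the reacting atoms, and the oxygen sits on C8, the other end of the three-carbon chain. A carbon-hydrogen bond forms, a carbon-hydrogen bond breaks, a carbon-carbon single bond becomes a double bond and a carbon-carbon double bond becomes a single bond: this step and the other members of its class, steps that start from one molecule, taken from a public data set and computed anew, share this pattern of bonds. In the steps of one class the same bonds change and the same ones share an atom; the members have at most 8 non-hydrogen atoms. The reactant is an open-chain ketene. C3 is a methylene carbon that bears the amino group and two hydrogens, one of them H3. C1 bears one hydrogen and is double-bonded to C8, and C8 is double-bonded to the oxygen and bears no hydrogen. The migrating atom is H3, which leaves C3 and ends on C8, with C1 between the two carbons. The C3-H3 bond breaks and the C8-H3 bond forms. C3-C1 rises to a double bond, and C1-C8 drops to a single bond. At the saddle point the reacting atoms C3, C1, C8 and H3 form a ring of four atoms. The product is an open-chain aldehyde in which C8 now bears the former H3 and the oxygen, while C3 bears the amino group and one hydrogen. Its new C3-C1 double bond is drawn with the amino group and C8 on opposite sides. The geometries come from B3LYP-D3(BJ)/def2-SVP; the barriers, electronic energies in the gas phase, count from the minimum at the reactant end of the path. From B3LYP-D3(BJ)/def2-SVP to ωB97M-V/def2-TZVP this step's barrier goes from 43.7 kcal/mol to 49.9 kcal/mol: by +6.2 kcal/mol. That move has a median of +2.6 kcal/mol in its class (194 steps computed alike) and runs from +1.6 kcal/mol to +4.5 kcal/mol in eight of ten: this step lies over the upper end of that span. Take the barrier at B3LYP-D3(BJ)/def2-SVP of a next step computed alike and add the median of its class; the barrier at ωB97M-V/def2-TZVP should lie within 1.9 kcal/mol of that: eight of ten or more of the counted steps lay inside. With nothing added this step's barriers at B3LYP-D3(BJ)/def2-SVP and at ωB97M-V/def2-TZVP lie 6.2 kcal/mol apart; adding the median gives 46.3 kcal/mol and leaves 3.6 kcal/mol: outside the allowance. The 194 steps counted include this step.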